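`c1csc([C:1]#[N+:4][O-:8])c1.COC(=O)[C:2](F)=[CH2:7]`

I start with the ring where the bonds change: five atoms, C1, N4, O8, C2 and C7. The step as drawn is `c1csc([C:1]#[N+:4][O-:8])c1.COC(=O)[C:2](F)=[CH2:7]>>COC(=O)[C@@:2]1(F)[O:8][N:4]=[C:1](c2cccs2)[CH2:7]1`. As drawn, from left to right, this step is a 1,3-dipolar cycloaddition of a nitrile oxide to an alkene.

On the left, C1 carries the thiophene ring and is joined to N4, and N4 carries O8. N4 has the formal plus charge, O8 the formal minus charge. In the alkene, C2 carries fluorine and the ester group, and C7 is the methylene end. Two bonds form: C1-C7 and O8-C2. C7-C2 drops to a single bond, and C1-N4 drops from a triple to a double bond. On the right, C2 has four different substituents: fluorine, the ester group, O8 and C7.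

That is the map. One saddle point separates the two sides. How high is it? Which number deserves the name barrier? What happens to that number when I change the kind of energy, the level or the medium?

I settle the terms now. Here the level is ωB97M-V/def2-TZVP//B3LYP-D3(BJ)/def2-SVP in the gas phase, energies are told in electronic energy and a barrier is measured from the separated molecules, save where something else is named. My starting number is a barrier of 11.6 kcal/mol at ωB97M-V/def2-TZVP//B3LYP-D3(BJ)/def2-SVP in the gas phase, in electronic energy, above the separated molecules.

I go through the kinds of energy in turn. Next comes a barrier of 12.1 kcal/mol at ωB97M-V/def2-TZVP//B3LYP-D3(BJ)/def2-SVP in the gas phase, in electronic energy with zero-point energy, above the separated molecules. Then I have a barrier of 11.9 kcal/mol at ωB97M-V/def2-TZVP//B3LYP-D3(BJ)/def2-SVP in the gas phase, in enthalpy, above the separated molecules. The free energy of activation is the difference in free energy between the saddle point and the reactants, the quantity that enters a rate constant. For this step the calculation finds a barrier of 24.0 kcal/mol at ωB97M-V/def2-TZVP//B3LYP-D3(BJ)/def2-SVP in the gas phase, in free energy (harmonic, 1 atm), above the separated molecules. A separate treatment of the low modes brings a barrier of 25.5 kcal/mol at ωB97M-V/def2-TZVP//B3LYP-D3(BJ)/def2-SVP in the gas phase, in free energy (low modes after Grimme, 1 atm), above the separated molecules. The standard state is my next switch, and it gives a barrier of 22.1 kcal/mol at ωB97M-V/def2-TZVP//B3LYP-D3(BJ)/def2-SVP in the gas phase, in free energy (harmonic, 1 M), above the separated molecules. Both switches at once leave a barrier of 23.6 kcal/mol at ωB97M-V/def2-TZVP//B3LYP-D3(BJ)/def2-SVP in the gas phase, in free energy (low modes after Grimme, 1 M), above the separated molecules.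

Now I hold the structures still and vary the level. One set of structures, the saddle point and the minima on both sides as optimised at B3LYP-D3(BJ)/def2-SVP, gives a barrier in electronic energy above the separated molecules in the gas phase of 6.9 kcal/mol at B3LYP-D3(BJ)/def2-SVP, 12.3 kcal/mol at B3LYP/6-31G(d), 14.3 kcal/mol at M06-2X/def2-TZVP, 7.2 kcal/mol at PBE0-D3(BJ)/def2-SVP and 11.6 kcal/mol at ωB97M-V/def2-TZVP. I set each against the geometry's own level. From B3LYP-D3(BJ)/def2-SVP to B3LYP/6-31G(d)//B3LYP-D3(BJ)/def2-SVP the barrier, counted from the separated molecules, rises by 5.4 kcal/mol; both barriers are in electronic energy in the gas phase. From B3LYP-D3(BJ)/def2-SVP to M06-2X/def2-TZVP//B3LYP-D3(BJ)/def2-SVP the barrier, counted from the separated molecules, rises by 7.4 kcal/mol; both barriers are in electronic energy in the gas phase. From B3LYP-D3(BJ)/def2-SVP to PBE0-D3(BJ)/def2-SVP//B3LYP-D3(BJ)/def2-SVP the barrier, counted from the separated molecules, moves by 0.3 kcal/mol: the two values count as about the same; both barriers are in electronic energy in the gas phase.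

Last comes the medium, with two continuum models for each of two solvents. At B3LYP-D3(BJ)/def2-SVP, in electronic energy, a conductor-like polarizable continuum model of acetonitrile in place of the gas phase moves the barrier, counted from the separated molecules, by 0.4 kcal/mol: the two values count as about the same. At B3LYP-D3(BJ)/def2-SVP, in electronic energy, the SMD (solvation model based on density) continuum model of acetonitrile in place of the gas phase moves the barrier, counted from the separated molecules, by 0.2 kcal/mol: the two values count as about the same. Then the other solvent. At B3LYP-D3(BJ)/def2-SVP, in electronic energy, a conductor-like polarizable continuum model of toluene in place of the gas phase moves the barrier, counted from the separated molecules, by 0.3 kcal/mol: the two values count as about the same. At B3LYP-D3(BJ)/def2-SVP, in electronic energy, the SMD (solvation model based on density) continuum model of toluene in place of the gas phase moves the barrier, counted from the separated molecules, by 0.6 kcal/mol: the two values count as about the same.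

Where does the step lead? The step shows a reaction energy of -39.0 kcal/mol at B3LYP-D3(BJ)/def2-SVP in the gas phase, in electronic energy, between the minima at the two ends of the path. The calculation reports a reaction energy of -50.1 kcal/mol at ωB97M-V/def2-TZVP//B3LYP-D3(BJ)/def2-SVP in the gas phase, in electronic energy, between the minima at the two ends of the path.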